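Here is today's step, drawn from left to right: `c1ccc([N+:7](=[CH2:1])[O-:5])cc1.C[C:2](C)=[CH2:6]>>C[C:2]1(C)[O:5][N:7](c2ccccc2)[CH2:1][CH2:6]1`.

The forecaster's first thought on seeing these structures was that the carbon-nitrogen-oxygen unit of the one would add across the carbon-carbon double bond of the other. As drawn, from left to right, this step is a 1,3-dipolar cycloaddition of a nitrone to an alkene. Partner A is `[CH2:1]=[N+:7]([O-:5])c1ccccc1`, which bears C1, O5 and N7, and partner B is `[CH2:6]=[C:2](C)C`, which bears C2 and C6.

What can you read off the drawing before anyone reasons about energy? In partner A, N7 bears the formal positive charge and a phenyl group, O5 bears the formal negative charge, and C1 is a methylene end. In partner B, C2 carries two methyl groups and C6 is a methylene end. Two bonds form, C1-C6 and O5-C2. C1-N7 and C6-C2 each drop to a single bond. The product holds a five-membered ring. Walk round it and you meet C2, O5, N7, C1 and C6.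

Now, what did the forecaster make of those two new bonds? It reasoned that the two methyl groups would make C2 the carbon best able to carry a partial positive charge. It also reasoned that O5 would be the nucleophilic end of the dipole and C1 the electrophilic end. The forecaster expected C1-C6 to be well on its way at the saddle point, with two unsubstituted methylene ends meeting there. It expected O5-C2 to stay long at that point, slowed by the two methyl groups and by the polarization.

And the height of the barrier? The forecaster argued that the cost would lie in distorting both partners toward the ring and in losing pi bonding before the new bonds could repay it. It judged that the phenyl group on N7 would spread the dipole and raise the barrier slightly. It also judged that partner B would offer partner A a moderate match and no strong one. Last came the position of the saddle point. The forecaster concluded that both new bonds would still be long there and that the transition state would be early.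

Now set all of that beside the calculation. The optimised saddle point has a single imaginary frequency of 369i cm-1, and along the path the bonds change in one stage.

Start with the carbon end of the ring closure, where you find C1-C6 measuring 2.19 Å at the transition state. The forecast of 2.15 Å for C1-C6 turned out 0.04 Å too short, which counts as a hit. For scale, take C1-C6 measuring 1.53 Å at the product end of the path.

What about the oxygen end? The same structure has O5-C2 measuring 2.29 Å at the transition state. The forecast of 2.45 Å for O5-C2 turned out 0.16 Å too long. At the other extreme of the path stands O5-C2 measuring 1.47 Å at the product end of the path.

How do the atoms move as they cross the saddle? Of the stretching of the two forming bonds in the imaginary mode, C1-C6 makes up 71%.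

Next, you want the height of that saddle, and for this you need one ground rule: unless the sentence names something else, read every energy as electronic energy at ωB97M-V/def2-TZVP on geometries from B3LYP-D3(BJ)/def2-SVP in the gas phase and every barrier as measured from the complex of the two partners. The calculation gives a 15.0 kcal/mol barrier at ωB97M-V/def2-TZVP//B3LYP-D3(BJ)/def2-SVP in the gas phase, in electronic energy, above the complex of the two partners. The blind forecast of 17.0 kcal/mol for the barrier in electronic energy above the complex of the two partners at ωB97M-V/def2-TZVP//B3LYP-D3(BJ)/def2-SVP in the gas phase turned out 2.0 kcal/mol too high, which counts as a hit. For the whole step you then have a reaction energy of -34.9 kcal/mol at ωB97M-V/def2-TZVP//B3LYP-D3(BJ)/def2-SVP in the gas phase, in electronic energy, between the minima at the two ends of the path.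

One question remains: how far have the bonds come at the saddle point? Charges are IAO charges and bond orders are Wiberg bond orders in the IAO basis, at B3LYP-D3(BJ)/def2-SVP. For the two new bonds you find a C1-C6 bond order of 0.37 at the transition state and an O5-C2 bond order of 0.24. Within the partners you see a C1-N7 bond order of 1.36, a C6-C2 bond order of 1.54 and an N7-O5 bond order of 1.21. Expressed as progress, C1-C6 stands at 37% of its change in bond order, and O5-C2 stands at 27% of its change in bond order. On average the two forming bonds stand at 32% of their change in bond order. The blind forecast that the transition state would be early holds: the saddle point is early.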